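Ring first: at the saddle point of `COC[N:8]=[N+:7]=[N-:2].C/[CH:4]=[CH:3]\OC(F)(F)F>>COC[N:8]1[N:7]=[N:2][C@@H:4](C)[C@H:3]1OC(F)(F)F` the reacting atoms form a ring of five atoms, N8, N7, N2, C4 and C3. As drawn, from left to right, this step is a 1,3-dipolar cycloaddition of an azide to an alkene. N8 is the azide nitrogen that carries the methoxymethyl group, and N2 is the terminal azide nitrogen. C3 bears the trifluoromethoxy group and C4 the methyl group. Reading the drawing, two bonds form, N8-C3 and N2-C4. C3-C4 drops to a single bond, and so does N8-N7.

The saddle point and the minima on both sides were optimised at B3LYP-D3(BJ)/def2-SVP, and every other level below is a single point on those geometries. Open questions for later me: how high is the barrier at the level of the geometry itself? What does each other level give for the barrier and the reaction energy, and how far is each barrier from that first number?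

Unless the sentence names something else, read every energy as electronic energy at B3LYP-D3(BJ)/def2-SVP in the gas phase and every barrier as measured from the separated molecules. Start with the level of the geometry: the calculation gives a barrier of 13.4 kcal/mol at B3LYP-D3(BJ)/def2-SVP in the gas phase, in electronic energy, above the separated molecules. Beside it stands a -33.5 kcal/mol reaction energy at B3LYP-D3(BJ)/def2-SVP in the gas phase, in electronic energy, between the separate, relaxed molecules of the two sides.

Now keep the functional and swap the basis set: this single point has a barrier of 12.3 kcal/mol at B3LYP-D3(BJ)/6-31G(d)//B3LYP-D3(BJ)/def2-SVP in the gas phase, in electronic energy, above the separated molecules. Its two sides come with a -35.1 kcal/mol reaction energy at B3LYP-D3(BJ)/6-31G(d)//B3LYP-D3(BJ)/def2-SVP in the gas phase, in electronic energy, between the separate, relaxed molecules of the two sides. With B3LYP-D3(BJ)/def2-SVP as the reference, B3LYP-D3(BJ)/6-31G(d)//B3LYP-D3(BJ)/def2-SVP gives a barrier, counted from the separated molecules, that is 1.1 kcal/mol lower, in electronic energy in the gas phase.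

Next, back to the basis set of the geometry, with another functional: here I note a barrier of 13.4 kcal/mol at PBE0-D3(BJ)/def2-SVP//B3LYP-D3(BJ)/def2-SVP in the gas phase, in electronic energy, above the separated molecules. The same single points yield a -40.6 kcal/mol reaction energy at PBE0-D3(BJ)/def2-SVP//B3LYP-D3(BJ)/def2-SVP in the gas phase, in electronic energy, between the separate, relaxed molecules of the two sides. From B3LYP-D3(BJ)/def2-SVP to PBE0-D3(BJ)/def2-SVP//B3LYP-D3(BJ)/def2-SVP the barrier, counted from the separated molecules, moves by 0.0 kcal/mol: the two values count as about the same; both barriers are in electronic energy in the gas phase.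

Then one functional with two basis sets. The first pairing has a barrier of 19.8 kcal/mol at ωB97X-D/6-311+G(d,p)//B3LYP-D3(BJ)/def2-SVP in the gas phase, in electronic energy, above the separated molecules. For the two sides I write down a -36.4 kcal/mol reaction energy at ωB97X-D/6-311+G(d,p)//B3LYP-D3(BJ)/def2-SVP in the gas phase, in electronic energy, between the separate, relaxed molecules of the two sides. With B3LYP-D3(BJ)/def2-SVP as the reference, ωB97X-D/6-311+G(d,p)//B3LYP-D3(BJ)/def2-SVP gives a barrier, counted from the separated molecules, that is 6.4 kcal/mol higher, in electronic energy in the gas phase.

The second pairing has a barrier of 23.1 kcal/mol at ωB97X-D/def2-TZVP//B3LYP-D3(BJ)/def2-SVP in the gas phase, in electronic energy, above the separated molecules. Its entry for the two sides is a -32.3 kcal/mol reaction energy at ωB97X-D/def2-TZVP//B3LYP-D3(BJ)/def2-SVP in the gas phase, in electronic energy, between the separate, relaxed molecules of the two sides. With B3LYP-D3(BJ)/def2-SVP as the reference, ωB97X-D/def2-TZVP//B3LYP-D3(BJ)/def2-SVP gives a barrier, counted from the separated molecules, that is 9.7 kcal/mol higher, in electronic energy in the gas phase.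

Last on my list, a further functional on that same basis set: the calculation arrives at a barrier of 20.8 kcal/mol at ωB97M-V/def2-TZVP//B3LYP-D3(BJ)/def2-SVP in the gas phase, in electronic energy, above the separated molecules. The two sides here have a -36.1 kcal/mol reaction energy at ωB97M-V/def2-TZVP//B3LYP-D3(BJ)/def2-SVP in the gas phase, in electronic energy, between the separate, relaxed molecules of the two sides. With B3LYP-D3(BJ)/def2-SVP as the reference, ωB97M-V/def2-TZVP//B3LYP-D3(BJ)/def2-SVP gives a barrier, counted from the separated molecules, that is 7.4 kcal/mol higher, in electronic energy in the gas phase.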